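What does this step do to its two molecules, and what barrier does the calculation give for it? Let us read the drawing patiently, taking the groups on and beside the reacting atoms as our starting point: `C[C:8]1=[CH:4][CH2:1][CH2:10][CH:6]=[C:11]1C=O.O=C1OC(=O)[CH:7]=[CH:2]1>>C[c:8]1[cH:4][cH:1][cH:10][cH:6][c:11]1C=O.O=C1OC(=O)[CH2:7][CH2:2]1`. As drawn, from left to right, this step is a transfer of two hydrogens from a dihydroarene to an alkene, drawn as one step.

The dihydroarene `C[C:8]1=[CH:4][CH2:1][CH2:10][CH:6]=[C:11]1C=O` is a six-membered carbon ring with two neighbouring methylene carbons, C1 and C10. C1 bears H1 and a second hydrogen, and C10 bears H10 and a second hydrogen. Beside C1 stands C4, which bears one hydrogen and is double-bonded to C8, the ring carbon that carries the methyl group. Beside C10 stands C6, which bears one hydrogen and is double-bonded to C11, the ring carbon that carries the formyl group. C8 and C11 are directly joined, so the two ring double bonds are conjugated.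

The alkene `O=C1[CH:2]=[CH:7]C(=O)O1` is a five-membered cyclic anhydride. Its ring oxygen links two carbonyl carbons, and C2 and C7, double-bonded to each other, complete the ring. Each of them bears one hydrogen and has a carbonyl carbon as its neighbour.

Two bonds break, H1-C1 and C10-H10, and two form, H1-C2 and H10-C7. C2-C7 drops to a single bond. New in `C[c:8]1[cH:4][cH:1][cH:10][cH:6][c:11]1C=O` is a benzene ring, in which C1 and C10 each bear one hydrogen. New in `O=C1[CH2:2][CH2:7]C(=O)O1` are two methylene carbons, C2 and C7.

Counted from the separated molecules: electronic energies, gas phase, geometries from B3LYP-D3(BJ)/def2-SVP throughout. This step's barrier is 17.2 kcal/mol at B3LYP-D3(BJ)/def2-SVP and 21.9 kcal/mol at B3LYP-D3(BJ)/def2-TZVP: it moves by +4.7 kcal/mol. The median move among 50 steps of its class computed alike is +4.1 kcal/mol; eight of ten are found in the span from +3.5 kcal/mol to +4.9 kcal/mol: this step lies inside that span. For a next step of this class computed alike, add the class's median to its barrier at B3LYP-D3(BJ)/def2-SVP and allow 0.8 kcal/mol either way for the barrier at B3LYP-D3(BJ)/def2-TZVP: in eight of ten cases or more a counted step stayed within the allowance. By themselves this step's two barriers differ by 4.7 kcal/mol; the sum with the median, 21.3 kcal/mol, is 0.6 kcal/mol off, within the allowance. The 50 steps counted include this step. With the geometries unchanged, a better level, ωB97M-V/def2-TZVP, gives this step a barrier of 29.0 kcal/mol.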